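`C[C:1](N[C:2]1([OH:4])N[C:6]1(C)C)=[O:8]`

Let us start with the ring of atoms in which everything happens. Trace it with me: C1, O8, H4, O4, C2, C6, and round again to C1. That is a ring of six reacting atoms at the transition state. Here is the starting material with its labels, `C[C:1](N[C:2]1([OH:4])N[C:6]1(C)C)=[O:8]`, and here is what it turns into, `C[C:1]1([OH:8])N[C:2](=[O:4])N[C:6]1(C)C`.

What can you read off the drawings alone? In the reactant, C2 and C6 sit in a three-membered ring with a nitrogen. C2 carries the hydroxyl group made of O4 and H4, and through a second nitrogen it is tied to the acetyl carbon C1, which is double-bonded to O8. In the product you find a five-membered ring. C1-C6 forms and O8-H4 forms. C6-C2 breaks and O4-H4 breaks. C2-O4 rises to a double bond, and C1-O8 drops to a single bond. So C6 moves from one carbon to another while H4 moves from one oxygen to another.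

That leaves you with questions. Where on the path does the transition state lie? How high is it? Does the hydrogen travel with the carbon shift or apart from it?

Two conventions are needed for the walk. One: by bond order is meant the Wiberg bond order in the IAO basis. Two: unless something else is named, an energy here is an electronic energy at B3LYP-D3(BJ)/def2-SVP in the gas phase, and a barrier is counted from the minimum at the reactant end of the path.

Now look at the reactant end of the stretch. Where does H4 stand between its two oxygens, and how distant is C6 from C1? In the calculation, at 2% of the stretch of the path in which the bonds change the electronic energy at B3LYP-D3(BJ)/def2-SVP in the gas phase is 31.0 kcal/mol above the minimum at the reactant end of the path, with C1-C6 at 2.67 Å (bond order 0.02), O8-H4 at 1.72 Å (0.10), C6-C2 at 1.55 Å (0.85), O4-H4 at 0.98 Å (0.76).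

Where is the top? The computed path says that the transition state lies at 31% of the stretch of the path in which the bonds change. How high is that? The climb comes out as a barrier in electronic energy above the minimum at the reactant end of the path at B3LYP-D3(BJ)/def2-SVP in the gas phase that comes to 55.4 kcal/mol. Beside it, on the same geometries, stands a barrier in electronic energy above the minimum at the reactant end of the path at ωB97M-V/def2-TZVP//B3LYP-D3(BJ)/def2-SVP in the gas phase that comes to 60.3 kcal/mol.

What do the four bonds look like at that top? As for the new carbon-carbon bond, at the transition state, C6-C2 is further along than C1-C6. Is the top nearer one end in terms of bonding? Here, judged by how far the bond changes have come, the transition state is central.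

Move on now, past the top, and look at the same four bonds again. Keep your eye on the distance of C6 from each of its two carbon partners, and on which oxygen holds H4. The optimised path has this: at 76% of the stretch of the path in which the bonds change the electronic energy at B3LYP-D3(BJ)/def2-SVP in the gas phase is 28.1 kcal/mol above the minimum at the reactant end of the path, with C1-C6 at 1.99 Å (bond order 0.72), O8-H4 at 0.97 Å (0.80), C6-C2 at 2.10 Å (0.07), O4-H4 at 1.84 Å (0.07).

One question remains, the one about the hydrogen and the carbon shift. Does the path pause anywhere between them? You find that the path has a single stage, and along the path O8-H4 and C6-C2 change together.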